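`O=[CH:2][N:4](O)[CH:7]=[CH2:6]`

Start with N4 in the drawing. It carries three groups: a hydroxyl group, a formyl group through C2, and a vinyl group through C7, whose terminal methylene carbon is C6. The whole change as drawn is `O=[CH:2][N:4](O)[CH:7]=[CH2:6]>>O=[CH:2][CH2:6]/[CH:7]=[N:4]/O`. Reading across the arrow, the formyl group has moved from N4 to C6, and the hydroxyl group stays where it was. C2-C6 forms and N4-C2 breaks. N4-C7 rises to a double bond and C7-C6 drops to a single bond. No atom is gained or lost, so the two sides are isomers. In `O=[CH:2][CH2:6]/[CH:7]=[N:4]/O`, C2 carries its oxygen and its hydrogen as the aldehyde end of the chain, and the other end of that chain is a carbon-nitrogen double bond with the hydroxyl group on N4.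

In the calculation, the saddle point of this step has C2, N4, C7 and C6 in a ring of four atoms. That saddle point and the minima on both sides were optimised at B3LYP-D3(BJ)/def2-SVP in the gas phase; every other level here is a single point on those geometries. A barrier in a paper is always a barrier at some level, so I want to see this one at several. How high is the barrier to this shift of the formyl group? What do the single points give for it? And what separates the two ends of the path?

Unless something else is named, an energy here is an electronic energy at B3LYP-D3(BJ)/def2-SVP in the gas phase, and a barrier is counted from the minimum at the reactant end of the path. With the geometry's own level, the calculation arrives at a 58.8 kcal/mol barrier in electronic energy above the minimum at the reactant end of the path at B3LYP-D3(BJ)/def2-SVP in the gas phase. Next comes a 58.8 kcal/mol barrier in electronic energy above the minimum at the reactant end of the path at B3LYP/def2-SVP//B3LYP-D3(BJ)/def2-SVP in the gas phase. The second single point gives a 60.3 kcal/mol barrier in electronic energy above the minimum at the reactant end of the path at M06-2X/def2-TZVP//B3LYP-D3(BJ)/def2-SVP in the gas phase.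

Now the two ends of the path. The geometry's own level yields a reaction energy in electronic energy between the minima at the two ends of the path at B3LYP-D3(BJ)/def2-SVP in the gas phase that comes to 2.0 kcal/mol. Next comes a reaction energy in electronic energy between the minima at the two ends of the path at B3LYP/def2-SVP//B3LYP-D3(BJ)/def2-SVP in the gas phase that comes to 1.5 kcal/mol. The second single point gives a reaction energy in electronic energy between the minima at the two ends of the path at M06-2X/def2-TZVP//B3LYP-D3(BJ)/def2-SVP in the gas phase that comes to 0.2 kcal/mol.

How far does each single point stand from the geometry's own level for the barrier? In electronic energy in the gas phase, the change from B3LYP-D3(BJ)/def2-SVP to B3LYP/def2-SVP//B3LYP-D3(BJ)/def2-SVP moves the barrier, counted from the minimum at the reactant end of the path, by 0.0 kcal/mol, which counts as about the same. For the second single point, in electronic energy in the gas phase, the change from B3LYP-D3(BJ)/def2-SVP to M06-2X/def2-TZVP//B3LYP-D3(BJ)/def2-SVP raises the barrier, counted from the minimum at the reactant end of the path, by 1.5 kcal/mol.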